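At the reactant end of the path no bond has started to change, and the molecule is `C=C[C@@H](OC#N)c1ccccc1Cl`. The step as drawn, with its reacting atoms labelled, is `Clc1ccccc1[C@@H:1]([CH:5]=[CH2:7])[O:6][C:3]#[N:2]>>Clc1ccccc1/[CH:1]=[CH:5]/[CH2:7][N:2]=[C:3]=[O:6]`. As drawn, from left to right, this step is a [3,3]-sigmatropic rearrangement of an allylic cyanate or thiocyanate to an isocyanate or isothiocyanate.

What is joined to what in the reactant? C1 is a stereocentre with four different groups on it: a hydrogen, an aryl ring, a vinyl group made up of C5 and C7, and the oxygen O6. O6 is joined to C3, and C3 is joined to N2 by a triple bond. The atoms O6, C3 and N2 are the cyanate group.

What does the step bear at its reacting atoms? The one substituent on the three-carbon chain is the aryl ring, and it sits on C1. This ring is a benzene ring with a chlorine atom on the carbon next to the one that holds C1. C5 carries one hydrogen, and C7 is a methylene end with two. O6, C3 and N2 bear no further group.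

What stands at the other end of the path? The product is `[O:6]=[C:3]=[N:2][CH2:7]/[CH:5]=[CH:1]/c1ccccc1Cl`. There C1 keeps its aryl ring and its hydrogen and is doubly bonded to C5, drawn trans. C7 is a methylene group between C5 and N2, and N2, C3 and O6 make up the isocyanate group. The product has no stereocentre.

Which bonds change? One bond forms, N2-C7, and one breaks, O6-C1. The cyanate group thus leaves one end of the three-carbon chain and is bound at the other end, through its nitrogen in place of its oxygen. Four further bonds change their order in the same step. C3-O6 rises to a double bond, and C1-C5 rises to a double bond. C5-C7 drops to a single bond, and N2-C3 goes from a triple to a double bond.

What shape do the reacting atoms take between the two ends? At the saddle point they form a ring of six atoms: C1, C5, C7, N2, C3 and O6, in that order around the ring.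

Energies are electronic, at B3LYP-D3(BJ)/def2-SVP in the gas phase, counted from the minimum at the reactant end of the path; how far a bond has come means the share made of its change in Wiberg bond order between the path's two ends. 10.4 kcal/mol is the barrier, -33.7 kcal/mol the reaction energy. The saddle point has N2-C7 at 2.67 Å (bond order 0.11) and O6-C1 at 1.99 Å (bond order 0.36).

The 162 steps of its class, computed alike, have a median of 38% for how far the two forming and breaking bonds have come at the saddle point, and eight of ten lie between 34% and 41%; here it is 34% on the mean: this step lies at the lower edge of that span, within a point of its end. Up to a reaction energy of -29.8 kcal/mol, their median, these steps make up the more downhill half, with saddle points at a median of 36%; the other half at 40%: in this class the bonds have come less far at the saddle points of the more downhill steps; this step is of the more downhill half. Three classes computed alike, in the order of their median reaction energies, each with that median and with the median of how far the bonds have come at its saddle points: 120 steps of the kind an epoxidation of an alkene by a peracid (the Prilezhaev reaction): -52.6 kcal/mol, 28%; this step's own class, 162 steps: -29.8 kcal/mol, 38%; 73 steps of the kind a 1,5-shift of an acyl group between the two oxygens of an enol ester of a 1,3-dicarbonyl compound: +0.3 kcal/mol, 50%. Within 4 points of the median of this step's class: there lie eight of ten or more of its steps, and so much a next step of the class has to allow for; less far the more downhill that next step is.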